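Notes on one hydrogen shift, for later. All the forecaster could see were the structures, the bonds that change, the level, the medium and the question, and it could see no number from the calculation.

The step as drawn: `N#Cc1cccc([C:7](=[CH2:2])/[CH:6]=[CH:3]\[CH:5]=[CH:10]/[CH3:8])c1>>N#Cc1cccc(/[C:7]([CH3:2])=[CH:6]/[CH:3]=[CH:5]\[CH:10]=[CH2:8])c1`. As drawn, from left to right, this step is a [1,7]-sigmatropic hydrogen shift.

Reading the drawing: the carbon chain runs C2, C7, C6, C3, C5, C10, C8. C2 is the methylene end, C8 is the methyl carbon, and the ring with the cyano group sits on C7. H8-C8 breaks and H8-C2 forms. As drawn, C7-C2, C3-C6 and C10-C5 each drop to a single bond, while C6-C7, C5-C3 and C8-C10 each rise to a double bond.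

The forecaster reasoned that the cis central double bonds would let the two ends of the chain approach each other. It thought that the hydrogen would be shared between C2 and C8 in a delocalized cycle. The forecaster argued that trading a terminal methylene for a terminal vinyl would leave the overall conjugation nearly unchanged. The forecaster judged that the remote cyano group would do little. From this it expected a step close to thermoneutral and a central transition state. Both partial bonds to hydrogen should have similar lengths, with the breaking H8-C8 a little shorter than the forming H8-C2. The forecaster reasoned that ordering the open chain into a cyclic array would add an entropic cost to the barrier.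

On to the calculation. Unless something else is named, an energy here is a free energy (harmonic, 1 atm) at ωB97M-V/def2-TZVP on geometries from B3LYP-D3(BJ)/def2-SVP in the gas phase, and a barrier is counted from the reactant at its lowest located minimum. For this shift the calculation gives a barrier in free energy (harmonic, 1 atm) above the reactant at its lowest located minimum at ωB97M-V/def2-TZVP//B3LYP-D3(BJ)/def2-SVP in the gas phase that comes to 25.3 kcal/mol. The blind forecast of 26.0 kcal/mol for the barrier in free energy (harmonic, 1 atm) above the reactant at its lowest located minimum at ωB97M-V/def2-TZVP//B3LYP-D3(BJ)/def2-SVP in the gas phase was 0.7 kcal/mol too high, which counts as a hit.

Next, the geometry around the moving hydrogen. The bond that breaks starts from an H8-C8 distance of 1.11 Å at the reactant end of the path. The optimised saddle point has an H8-C8 distance of 1.37 Å at the transition state. The forecast of 1.40 Å for H8-C8 was 0.03 Å too long, which counts as a hit. The bond that forms ends at an H8-C2 distance of 1.11 Å at the product end of the path. The same saddle point has an H8-C2 distance of 1.37 Å at the transition state. The forecast of 1.45 Å for H8-C2 was 0.08 Å too long, which counts as a hit. Side by side, H8-C2 at the transition state, 1.37 Å, and H8-C8, 1.37 Å, are about the same.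

Now the electrons. By bond order is meant the Wiberg bond order in the IAO basis, by charge the IAO charge, at B3LYP-D3(BJ)/def2-SVP. The migrating atom shows H8 with a charge of 0.14 e at the reactant end of the path and H8 with a charge of 0.16 e at the transition state. The carbon it leaves shows C8 with a charge of -0.38 e at the reactant end of the path and C8 with a charge of -0.33 e at the transition state. The carbon it reaches shows C2 with a charge of -0.28 e at the reactant end of the path and C2 with a charge of -0.33 e at the transition state.

Among the chain bonds drawn double in the reactant, the calculation has C7-C2 with a bond order of 1.33, C3-C6 with a bond order of 1.45 and C10-C5 with a bond order of 1.47. Among those drawn single there, it has C6-C7 with a bond order of 1.37, C5-C3 with a bond order of 1.39 and C8-C10 with a bond order of 1.36. The bonds to the moving hydrogen come with H8-C8 with a bond order of 0.46 and H8-C2 with a bond order of 0.45.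

How far along is each of these two? H8-C8 has made 52% of its change in bond order, and H8-C2 has made 48% of its change in bond order. The two forming and breaking bonds have made 50% of their change in bond order on average. At the transition state, H8-C8 and H8-C2 are about equally far along. Over the whole path, along the path the bonds change in one stage. The blind forecast that the transition state would be central holds: the transition state is central.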